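`N#CC[N:2]=[N+:8]=[N-:6].CC(=O)[C:1](C)=[CH2:9]`

Two bonds have to be made here: N2-C9 forms and N6-C1 forms. Nothing is broken outright. The partners are the azide `N#CC[N:2]=[N+:8]=[N-:6]`, which carries a cyanomethyl group on N2, and the enone `CC(=O)[C:1](C)=[CH2:9]`, in which C1 bears a methyl and an acetyl group and C9 is the free methylene end. As drawn, C9-C1 drops to a single bond in the product `CC(=O)[C@:1]1(C)[N:6]=[N:8][N:2](CC#N)[CH2:9]1`, a five-membered ring whose only remaining double bond lies between N6 and N8. The substituted nitrogen N2 ends up on the methylene carbon, and the terminal nitrogen N6 on the carbon that becomes quaternary.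

At the saddle point the reacting atoms form a ring of five atoms, N2, N8, N6, C1 and C9, and the calculation describes the acetyl carbonyl group as s-cis to the reacting C9-C1 double bond. The saddle point and the minima on both sides were optimised at B3LYP-D3(BJ)/def2-SVP; every other level named below is a single point on those same geometries.

What I want to know as someone who reads barriers in papers is plain. How high is the climb from the two free molecules? How much energy is released on closing the ring? And how different is the number when another level is applied to these geometries?

A word on bookkeeping: what follows is electronic energy at B3LYP-D3(BJ)/def2-SVP in the gas phase wherever nothing else is named, with each barrier counted from the separated molecules. For the climb the optimisation level returns a barrier of 10.8 kcal/mol in electronic energy above the separated molecules at B3LYP-D3(BJ)/def2-SVP in the gas phase. Ring closure comes with a reaction energy of -30.0 kcal/mol in electronic energy between the separate, relaxed molecules of the two sides at B3LYP-D3(BJ)/def2-SVP in the gas phase.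

Now the single points, one after another. The next level yields a barrier of 14.0 kcal/mol in electronic energy above the separated molecules at M06-2X/6-31G(d)//B3LYP-D3(BJ)/def2-SVP in the gas phase, beside a reaction energy of -36.4 kcal/mol in electronic energy between the separate, relaxed molecules of the two sides at M06-2X/6-31G(d)//B3LYP-D3(BJ)/def2-SVP in the gas phase. As for the shift, in electronic energy in the gas phase, the change from B3LYP-D3(BJ)/def2-SVP to M06-2X/6-31G(d)//B3LYP-D3(BJ)/def2-SVP raises the barrier, counted from the separated molecules, by 3.3 kcal/mol.

Then comes a barrier of 14.2 kcal/mol in electronic energy above the separated molecules at PBE0-D3(BJ)/def2-TZVP//B3LYP-D3(BJ)/def2-SVP in the gas phase. The ring closure here has a reaction energy of -32.3 kcal/mol in electronic energy between the separate, relaxed molecules of the two sides at PBE0-D3(BJ)/def2-TZVP//B3LYP-D3(BJ)/def2-SVP in the gas phase. In electronic energy in the gas phase, the change from B3LYP-D3(BJ)/def2-SVP to PBE0-D3(BJ)/def2-TZVP//B3LYP-D3(BJ)/def2-SVP raises the barrier, counted from the separated molecules, by 3.5 kcal/mol.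

The fourth level puts out a barrier of 19.1 kcal/mol in electronic energy above the separated molecules at ωB97X-D/def2-TZVP//B3LYP-D3(BJ)/def2-SVP in the gas phase, with a reaction energy of -29.7 kcal/mol in electronic energy between the separate, relaxed molecules of the two sides at ωB97X-D/def2-TZVP//B3LYP-D3(BJ)/def2-SVP in the gas phase. In electronic energy in the gas phase, the change from B3LYP-D3(BJ)/def2-SVP to ωB97X-D/def2-TZVP//B3LYP-D3(BJ)/def2-SVP raises the barrier, counted from the separated molecules, by 8.4 kcal/mol.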